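Question: what does the step `N#Cc1cccc([CH2:4][OH:7])c1.C[C:8](C(F)(F)F)=[O:2]>>N#Cc1cccc([CH:4]=[O:7])c1.C[C@H:8](C(F)(F)F)[OH:2]` cost, and what does its transition state look like?

The forecaster could see the structures, the bonds that change, and the level and medium of the calculation, and it could see no number from that calculation. The step drawn here, read from left to right, is an uncatalysed transfer of two hydrogens from an alcohol to a carbonyl group. Partner A is `N#Cc1cccc([CH2:4][OH:7])c1`, which bears H4, C4, H7 and O7, and partner B is `C[C:8](=[O:2])C(F)(F)F`, which bears O2 and C8.

In partner A the ring carries the cyano group and, meta to it, C4, which holds H4 and the hydroxyl oxygen O7 with its H7. In partner B the carbonyl carbon C8 carries a methyl group and the trifluoromethyl group and is double-bonded to O2. Both partners are neutral as drawn, and no third species stands in the reaction. Across the arrow, H4 passes from C4 to C8 and H7 passes from O7 to O2. H4-C8 and H7-O2 form; H4-C4 and O7-H7 break. C4-O7 rises to a double bond and C8-O2 drops to a single bond.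

The forecaster reasoned that H4 would leave C4 as a hydride for C8 and that H7 would leave O7 as a proton for O2. The forecaster pictured both transfers in one cyclic transition state. The forecaster argued that the exchange should be costly because two strong bonds would have to break and nothing external would stabilise the charge separation. It reasoned that the trifluoromethyl group on C8 should ease hydride delivery. It thought that the cyano group should raise the barrier by discouraging positive character at C4. The forecaster judged that the benzylic position should spread that character over the ring. From these effects the forecaster inferred one figure for the barrier. The forecaster pictured the hydride roughly midway between C4 and C8. The forecaster thought that H4-C4 should be stretched and that H4-C8 should be a bit longer. From this picture it inferred one length for each of these two bonds. The forecaster concluded that the transition state should be synchronous and central.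

Turning to the calculation, unless something else is named, an energy here is an electronic energy at ωB97M-V/def2-TZVP on geometries from B3LYP-D3(BJ)/def2-SVP in the gas phase, and a barrier is counted from the separated molecules. Between the two sides of the arrow lies a reaction energy of -7.1 kcal/mol in electronic energy between the separate, relaxed molecules of the two sides at ωB97M-V/def2-TZVP//B3LYP-D3(BJ)/def2-SVP in the gas phase. Dividing the climb by partner, the 40.3 kcal/mol of electronic energy to distort partner A, the 15.8 kcal/mol of electronic energy to distort partner B and the electronic interaction energy of -41.0 kcal/mol between them add up to the barrier of 15.1 kcal/mol in electronic energy above the separated molecules at B3LYP-D3(BJ)/def2-SVP in the gas phase. The calculation gives the step a barrier of 24.9 kcal/mol in electronic energy above the separated molecules at ωB97M-V/def2-TZVP//B3LYP-D3(BJ)/def2-SVP in the gas phase. The blind forecast of 37.0 kcal/mol for the barrier in electronic energy above the separated molecules at ωB97M-V/def2-TZVP//B3LYP-D3(BJ)/def2-SVP in the gas phase lies 12.1 kcal/mol over the calculated value.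

The saddle point has a single imaginary frequency of 1403i cm-1. The path runs in one stage, and along the path H4-C4 and O7-H7 change together.

Next come the lengths around H4. This hydrogen starts on C4 with H4-C4 measuring 1.11 Å at the reactant end of the path, and the optimised saddle point has H4-C4 measuring 1.35 Å at the transition state. The forecast of 1.35 Å for H4-C4 is exactly the calculated value and counts as a hit. The new bond to C8 comes out with H4-C8 measuring 1.11 Å at the product end of the path, and the saddle point has H4-C8 measuring 1.34 Å at the transition state. The forecast of 1.40 Å for H4-C8 is 0.06 Å longer than the calculated value and counts as a hit.

The other hydrogen, H7, starts with O7-H7 measuring 0.97 Å at the reactant end of the path and ends with H7-O2 measuring 0.98 Å at the product end of the path. The saddle point places it with O7-H7 measuring 1.14 Å at the transition state and H7-O2 measuring 1.25 Å.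

To read how far the bonds have changed, note that the charges are IAO charges and the bond orders are of Wiberg's kind, in the IAO basis, at B3LYP-D3(BJ)/def2-SVP. The bond order of H4-C4 at the transition state, 0.46, and that of O7-H7, 0.49, are about the same. The bond order of H4-C8 at the transition state, 0.45, is larger than that of H7-O2, 0.38. The two carbon-oxygen bonds show C4-O7 with a bond order of 1.28 at the transition state and C8-O2 with a bond order of 1.33.

For the transfer of H4, H4-C4 has covered 51% of the way to its product bond order, and H4-C8 has covered 49% of the way to its product bond order. For the transfer of H7, O7-H7 has covered 44% of the way to its product bond order, and H7-O2 has covered 45% of the way to its product bond order. The four forming and breaking bonds have made 47% of their change in bond order on average, with a synchronicity of 0.96 at the transition state. As to the overall look of the saddle point, the blind forecast that the transition state would be central holds: the transition state is central.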